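Bonds to make and break, by atom label, read off this drawing: `COC(=O)[c:3]1nc[cH:5][n:1][n:9]1.CC[C:2]#[CH:8]>>CC[c:2]1[cH:5]cn[c:3](C(=O)OC)[cH:8]1.[N:1]#[N:9]`. The step drawn here, read from left to right, is a Diels-Alder reaction of a triazine or pyridazine with an alkyne in which dinitrogen leaves in the same kinetic step. From the saddle point the path followed at this level leads down to the aromatic ring and dinitrogen and passes the bicyclic adduct's geometry without stopping at a minimum.

To make: C3-C8 and C5-C2. To break: C3-N9 and N1-C5. On the left stand two molecules. One is a six-membered ring with three nitrogens, a triazine with a methyl ester group; N1 and N9 are its adjacent pair of nitrogens, C3 carries the ester group and C5 carries a hydrogen. The other is a terminal alkyne, whose triple bond joins C2, the carbon with the ethyl group, to C8, the carbon with a hydrogen. On the right stand two molecules as well. One is a pyridine, its six-membered ring made of C3, C8, C2, C5 and the two unlabelled ring atoms of the triazine, a carbon and a nitrogen. The other is dinitrogen: N1 and N9 with a triple bond between them, free of the ring. The drawing pairs the ends of the alkyne in one particular way: the ester-bearing C3 bonds to the hydrogen-bearing C8, and the hydrogen-bearing C5 bonds to the ethyl-bearing C2.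

The geometries, the harmonic frequencies and the energies all come from one level, B3LYP-D3(BJ)/def2-SVP in the gas phase; in this class two molecules become two others; both reaction energies are taken between the separate, relaxed molecules of the two sides, the reactant side's energy being taken off the product side's. This step's reaction energy: -104.4 kcal/mol in electronic energy, -103.1 kcal/mol with zero-point energy; the correction is +1.3 kcal/mol. The correction is a change in zero-point energy, the energy that every vibration keeps even at absolute zero: the product side's less the reactant side's. Across all classes, over 2,071 computed steps in which two molecules become two others (none larger than 23 non-hydrogen atoms), +1.2 kcal/mol is the median correction, and from -0.2 kcal/mol to +1.8 kcal/mol lie four in five; for a similar step of a class not counted here: add 1.2 kcal/mol to its electronic reaction energy; margin 1.4 kcal/mol. A step run backwards has the opposite correction, though, so that estimate holds only for steps like those counted. In this class by itself 156 steps are counted: a median correction of +1.0 kcal/mol, with four in five from +0.6 kcal/mol to +1.4 kcal/mol; this step lies inside that range. The class's rule gives a further step's reaction energy with zero-point energy as its electronic reaction energy plus 1.0 kcal/mol, give or take 0.4 kcal/mol, that range's farthest reach from its median; the two margins come from how far the corrections scatter; the error of the level itself is in neither. For this step the coarser estimate is -103.2 kcal/mol, the computed value -103.1 kcal/mol: 0.1 kcal/mol away, inside the coarser rule's margin of 1.4 kcal/mol. By the class's rule the estimate is -104.4 kcal/mol plus 1.0 kcal/mol, or -103.4 kcal/mol: a gap of 0.3 kcal/mol to the computed -103.1 kcal/mol, inside that rule's margin of 0.4 kcal/mol; the nearer estimate is the coarser one.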